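I start with what is drawn. One molecule is `Cl[C:8]#[N+:7][N-:4]c1ccccc1`. Its carbon end, C8, carries a chlorine. Its other end, N4, carries a phenyl ring. N7 stands between them, triple-bonded to C8 as drawn and singly bonded to N4. The other molecule is `CC(=O)N[CH:6]=[CH2:2]`. C6 carries the nitrogen of the acetamido group and one hydrogen. C2 is a bare methylene end, double-bonded to C6.

So I have a three-atom chain and a two-atom double bond. The two ends of the chain can pair with C2 and C6 in two ways. Here is one way: `Cl[C:8]#[N+:7][N-:4]c1ccccc1.CC(=O)N[CH:6]=[CH2:2]>>CC(=O)N[C@@H:6]1[N:4](c2ccccc2)[N:7]=[C:8](Cl)[CH2:2]1`. On this substituted carbon at nitrogen path, C8-C2 forms and N4-C6 forms. C6, with its acetamido group, ends up bonded to N4. Here is the other way: `Cl[C:8]#[N+:7][N-:4]c1ccccc1.CC(=O)N[CH:6]=[CH2:2]>>CC(=O)N[C@@H:6]1[C:8](Cl)=[N:7][N:4](c2ccccc2)[CH2:2]1`. On this substituted carbon at carbon path, C8-C6 forms and N4-C2 forms. C6 ends up bonded to C8, and the acetamido group and the chlorine stand on neighbouring ring atoms.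

Each product holds a five-membered ring built from the same five atoms: C2, C6, N4, N7 and C8. Each keeps the chlorine on C8 and the phenyl ring on N4. In each drawn product N7 is double-bonded to C8. On both paths the double bond between C2 and C6 drops to a single bond. The fork is fixed, then: same atoms, two ways of pairing the ends.

What should tell the two apart? The forecaster reasoned that the filled alkene orbital meeting the empty orbital of the chain would control the step. It reasoned that the filled orbital would be polarized toward C2. It reasoned that the empty orbital would be concentrated on C8. The forecaster thought that the best match would join C2 to C8. The forecaster argued that the acetamido group would come up against the chlorine on the other path. The forecaster expected that the substituted carbon at nitrogen path would have the lower barrier, and it guessed a figure for the gap between the two.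

Unless something else is named, an energy here is an electronic energy at ωB97M-V/def2-TZVP on geometries from B3LYP-D3(BJ)/def2-SVP in the gas phase and a barrier is counted from the separated molecules. The blind forecast that the substituted carbon at nitrogen path would have the lower barrier holds: the barrier in electronic energy above the separated molecules at ωB97M-V/def2-TZVP//B3LYP-D3(BJ)/def2-SVP in the gas phase on the substituted carbon at nitrogen path, 0.9 kcal/mol, is lower than that on the substituted carbon at carbon path, 5.0 kcal/mol. On the size of the separation, the blind forecast of 4.0 kcal/mol for the gap by which the substituted carbon at nitrogen path would lie below the other, both barriers taken in electronic energy above the separated molecules at ωB97M-V/def2-TZVP//B3LYP-D3(BJ)/def2-SVP in the gas phase, came out 0.1 kcal/mol too small, which counts as a hit.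

In the calculation, the substituted carbon at nitrogen path is favoured over the substituted carbon at carbon path, of the paths computed. Set side by side, the barrier in electronic energy above the separated molecules at ωB97M-V/def2-TZVP//B3LYP-D3(BJ)/def2-SVP in the gas phase of the substituted carbon at carbon path lies 4.1 kcal/mol above that of the substituted carbon at nitrogen path.

I want the transition states next. I ask how far each has come. Charges are IAO charges and bond orders are Wiberg bond orders in the IAO basis, at B3LYP-D3(BJ)/def2-SVP. The transition state is early in both paths.

I look at the two forming bonds of each path in turn. On average the two forming bonds stand at 17% of their change in bond order at the transition state of the substituted carbon at nitrogen path. The same saddle point shows a synchronicity of 0.71 at the transition state of the substituted carbon at nitrogen path. On average the two forming bonds stand at 22% of their change in bond order at the transition state of the substituted carbon at carbon path. At the transition state of the substituted carbon at carbon path, C8-C6 and N4-C2 are about equally far along. I set the two synchronicities side by side. The synchronicity at the transition state of the substituted carbon at carbon path, 0.95, is larger than that at the transition state of the substituted carbon at nitrogen path, 0.71.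

Next come the charges. The two paths are about the same in the charge on C8 and the charge on N4, all at the transition state. I turn to the alkene carbons. The substituted carbon at nitrogen path shows a charge of -0.33 e on C2 at the transition state of the substituted carbon at nitrogen path and a charge of -0.01 e on C6. The substituted carbon at carbon path shows a charge of -0.31 e on C2 at the transition state of the substituted carbon at carbon path and a charge of -0.03 e on C6.

I leave the saddle points and go to the products. The reaction energy in electronic energy between the separate, relaxed molecules of the two sides at ωB97M-V/def2-TZVP//B3LYP-D3(BJ)/def2-SVP in the gas phase on the substituted carbon at carbon path, -71.9 kcal/mol, is higher than that on the substituted carbon at nitrogen path, -77.1 kcal/mol.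

Then I go back to the barriers, this time from the method that made the geometries. The barrier in electronic energy above the separated molecules at B3LYP-D3(BJ)/def2-SVP in the gas phase on the substituted carbon at nitrogen path, -4.3 kcal/mol, is lower than that on the substituted carbon at carbon path, 1.2 kcal/mol.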